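Bonds to make and break in `CN(C)C(=O)[C:11]1=[CH:13][CH2:7][CH2:8][CH:4]=[CH:12]1.[CH2:6]=[CH2:2]>>CN(C)C(=O)[c:11]1[cH:13][cH:7][cH:8][cH:4][cH:12]1.[CH3:6][CH3:2]`: H7-C6 and H8-C2 form, H7-C7 and C8-H8 break. The reactant has a ring of six atoms, and that ring stays whole from left to right. The dimethylamide group stands on C11 on both sides of the arrow. C7 and C8 are neighbours in the ring, and each gives up one hydrogen. H7 goes to C6 and H8 goes to C2, the two carbons of the alkene. C6-C2 drops to a single bond, which leaves `CC`. C7-C8 gains double-bond character, and the ring ends up as the one drawn in `CN(C)C(=O)c1ccccc1`.

The step drawn here, read from left to right, is a transfer of two hydrogens from a dihydroarene to an alkene, drawn as one step.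

How high is the saddle point between these two ends? Which number deserves the name barrier once a kind of energy is chosen? How far does it move with the level of theory, and with a solvent continuum? Where does the step end up?

Convention for these notes: energies are given in electronic energy at ωB97M-V/def2-TZVP//B3LYP-D3(BJ)/def2-SVP in the gas phase, unless something else is named, and a barrier is counted from the separated molecules. The calculation places the saddle point at a barrier in electronic energy above the separated molecules at ωB97M-V/def2-TZVP//B3LYP-D3(BJ)/def2-SVP in the gas phase that comes to 33.9 kcal/mol.

Now up the ladder of energy kinds. The next rung is a barrier in electronic energy with zero-point energy above the separated molecules at ωB97M-V/def2-TZVP//B3LYP-D3(BJ)/def2-SVP in the gas phase that comes to 31.7 kcal/mol. Then comes a barrier in enthalpy above the separated molecules at ωB97M-V/def2-TZVP//B3LYP-D3(BJ)/def2-SVP in the gas phase that comes to 30.7 kcal/mol. The free-energy rung starts with a barrier in free energy (harmonic, 1 atm) above the separated molecules at ωB97M-V/def2-TZVP//B3LYP-D3(BJ)/def2-SVP in the gas phase that comes to 42.5 kcal/mol. Beside it stands a barrier in free energy (low modes after Grimme, 1 atm) above the separated molecules at ωB97M-V/def2-TZVP//B3LYP-D3(BJ)/def2-SVP in the gas phase that comes to 43.0 kcal/mol. A standard state is the reference concentration assigned to each dissolved species when its free energy is quoted. With the other standard state, the step has a barrier in free energy (harmonic, 1 M) above the separated molecules at ωB97M-V/def2-TZVP//B3LYP-D3(BJ)/def2-SVP in the gas phase that comes to 40.7 kcal/mol. Its partner is a barrier in free energy (low modes after Grimme, 1 M) above the separated molecules at ωB97M-V/def2-TZVP//B3LYP-D3(BJ)/def2-SVP in the gas phase that comes to 41.1 kcal/mol.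

Next, keep the geometries and swap the method. With the saddle point and the minima on both sides kept as optimised at B3LYP-D3(BJ)/def2-SVP, the barrier in electronic energy above the separated molecules in the gas phase comes to 22.7 kcal/mol at B3LYP-D3(BJ)/def2-SVP, 31.6 kcal/mol at M06-2X/6-311+G(d,p), 32.2 kcal/mol at M06-2X/def2-TZVP, 22.4 kcal/mol at PBE0-D3(BJ)/def2-TZVP and 33.9 kcal/mol at ωB97M-V/def2-TZVP. How far does each method sit from the one that made the geometries? First, set against B3LYP-D3(BJ)/def2-SVP, M06-2X/6-311+G(d,p)//B3LYP-D3(BJ)/def2-SVP raises the barrier, counted from the separated molecules, by 9.0 kcal/mol, both in electronic energy in the gas phase. Then, set against B3LYP-D3(BJ)/def2-SVP, M06-2X/def2-TZVP//B3LYP-D3(BJ)/def2-SVP raises the barrier, counted from the separated molecules, by 9.6 kcal/mol, both in electronic energy in the gas phase. Third, set against B3LYP-D3(BJ)/def2-SVP, PBE0-D3(BJ)/def2-TZVP//B3LYP-D3(BJ)/def2-SVP moves the barrier, counted from the separated molecules, by 0.2 kcal/mol, which counts as about the same, both in electronic energy in the gas phase.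

Last come the continuum models, two for each of two solvents. Going from the gas phase to a conductor-like polarizable continuum model of acetonitrile at B3LYP-D3(BJ)/def2-SVP, in electronic energy, moves the barrier, counted from the separated molecules, by 0.1 kcal/mol, which counts as about the same, and going from the gas phase to the SMD (solvation model based on density) continuum model of acetonitrile at B3LYP-D3(BJ)/def2-SVP, in electronic energy, moves the barrier, counted from the separated molecules, by 0.2 kcal/mol, which counts as about the same. For the other solvent, going from the gas phase to a conductor-like polarizable continuum model of toluene at B3LYP-D3(BJ)/def2-SVP, in electronic energy, moves the barrier, counted from the separated molecules, by 0.1 kcal/mol, which counts as about the same, and going from the gas phase to the SMD (solvation model based on density) continuum model of toluene at B3LYP-D3(BJ)/def2-SVP, in electronic energy, moves the barrier, counted from the separated molecules, by 0.1 kcal/mol, which counts as about the same.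

And the end of the path. The step has a -40.6 kcal/mol reaction energy in electronic energy between the minima at the two ends of the path at ωB97M-V/def2-TZVP//B3LYP-D3(BJ)/def2-SVP in the gas phase. It also carries a -43.5 kcal/mol reaction energy in electronic energy between the minima at the two ends of the path at B3LYP-D3(BJ)/def2-SVP in the gas phase.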